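The reaction as drawn is `CC[N+:7](=[CH2:8])[O-:5].O=C[CH:4]=[CH2:9]>>CC[N:7]1[CH2:8][C@@H:4](C=O)[CH2:9][O:5]1`. In `[CH2:8]=[N+:7]([O-:5])CC` the middle atom N7 bears an ethyl group and carries a formal positive charge. Its two neighbours in the reacting unit are the methylene end C8, joined to N7 by a double bond, and O5, joined to N7 by a single bond and carrying a formal negative charge. In `[CH2:9]=[CH:4]C=O` the atom C4 bears a formyl group and is joined by a double bond to the methylene end C9. C8 and C9 carry only hydrogens beside these bonds.

The step drawn here, read from left to right, is a 1,3-dipolar cycloaddition of a nitrone to an alkene.

The right-hand side is `CC[N:7]1[CH2:8][C@@H:4](C=O)[CH2:9][O:5]1`, a saturated ring of five atoms running N7, C8, C4, C9, O5 and back to N7. The ethyl group stays on N7 and the formyl group stays on C4, which is a stereocentre in the ring as drawn. The carbon-oxygen double bond of the formyl group is drawn alike on both sides. Two bonds form, C8-C4 and O5-C9. C8-N7 drops to a single bond, and C4-C9 drops to a single bond. The formal charges on N7 and O5 are gone from the drawing of the ring. The path treated here passes an exo transition state, with the formyl group s-trans to the reacting C4-C9 double bond.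

The path is the thing to follow now, and two conventions come with it. Energies are given in electronic energy at B3LYP-D3(BJ)/def2-SVP in the gas phase and a barrier is counted from the complex of the two partners, unless something else is named. By bond order is meant the Wiberg bond order in the IAO basis, by charge the IAO charge.

Take the four atoms C8, C4, O5 and C9: at 3% of the stretch of the path in which the bonds change, the electronic energy at B3LYP-D3(BJ)/def2-SVP in the gas phase is 1.8 kcal/mol above the complex of the two partners, with C8-C4 at 2.87 Å (bond order 0.05), O5-C9 at 2.47 Å (0.09).

Where on the path does the transition state for closing C8-C4 and O5-C9 lie? The transition state comes at 54% of the stretch of the path in which the bonds change.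

How high is the barrier that C8, C4, O5 and C9 have to pass? For C8-C4 and O5-C9 the climb comes out as a 10.6 kcal/mol barrier at B3LYP-D3(BJ)/def2-SVP in the gas phase, in electronic energy, above the complex of the two partners, and beside it stands a 12.9 kcal/mol barrier at ωB97M-V/def2-TZVP//B3LYP-D3(BJ)/def2-SVP in the gas phase, in electronic energy, above the complex of the two partners.

How far have the changes at C8, C4, O5 and C9 come at the transition state? Judged by how far the bond changes have come at the transition state, 41% on average (under 40% early, over 60% late), the transition state is central; the per cent of the stretch says where it lies on the way, which is another measure. Along the path the bonds change in one stage.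

Where do C8-C4 and O5-C9 stand beyond the transition state? At 76% of the stretch of the path in which the bonds change, the electronic energy at B3LYP-D3(BJ)/def2-SVP in the gas phase is 3.3 kcal/mol above the complex of the two partners, with C8-C4 at 1.97 Å (bond order 0.65), O5-C9 at 1.72 Å (0.73). From the point at 76% of that stretch the energy has 23.1 kcal/mol yet to fall to the minimum at the product end of the path. The calculation gives a reaction energy of -19.8 kcal/mol at B3LYP-D3(BJ)/def2-SVP in the gas phase, in electronic energy, between the minima at the two ends of the path.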